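The methoxymethyl member: `COC[CH2:1][CH2:6][Se@@:8](C)=[O:9]>>COC[CH:1]=[CH2:6].C[Se:8][OH:9]`. The acetamido member: `CC(=O)N[CH2:1][CH2:6][Se@@:8](C)=[O:9]>>CC(=O)N[CH:1]=[CH2:6].C[Se:8][OH:9]`. The two reactions shown share their class: either one, taken from left to right as drawn, is a selenoxide syn elimination.

The single change between the two structures is the group on C1: a methoxymethyl group in the methoxymethyl member, an acetamido group in the acetamido member. The left-hand side of each reaction holds one molecule, a selenoxide: C1 carries that group and H1, C6 links C1 to Se8, and Se8 bears a methyl group and O9. The right-hand side holds two molecules: an alkene built on C1 and C6, and a small selenium compound with the former H1 on O9 and O9 on Se8. H1-O9 is the new bond; H1-C1 and C6-Se8 are lost. C1-C6 rises to a double bond, and Se8-O9 drops to a single bond. On both sides the changed group is bonded directly to C1, an atom whose bonds change: through its methylene carbon in the methoxymethyl member, through its nitrogen in the acetamido member.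

Lower means more negative or less positive, and a lower member is named only where the two differ by more than 1.0 kcal/mol; both reaction energies are defined alike: the difference between the separate, relaxed molecules of the two sides, with the left-hand side subtracted; the structures of reactants and products were optimised once, at B3LYP-D3(BJ)/def2-SVP, and both levels use them; only the level changes; the reaction energies stay electronic and in the gas phase. At B3LYP-D3(BJ)/def2-SVP, 5.2 kcal/mol is computed as the reaction energy of the methoxymethyl member, 0.1 kcal/mol as that of the acetamido member: the acetamido member is lower in reaction energy by 5.1 kcal/mol. The reaction energies at B3LYP-D3(BJ)/def2-TZVP are 4.1 kcal/mol (the methoxymethyl member) and -0.1 kcal/mol (the acetamido member), so that the acetamido member lies 4.2 kcal/mol lower. Run the acetamido member's reaction forwards and the methoxymethyl member's backwards, on paper: the energy of that exchange is the acetamido member's reaction energy less the methoxymethyl member's. On going from B3LYP-D3(BJ)/def2-SVP to B3LYP-D3(BJ)/def2-TZVP the reaction energy of the methoxymethyl member shifts by -1.1 kcal/mol, the one of the acetamido member by -0.2 kcal/mol; the difference was -5.1 kcal/mol and becomes -4.2 kcal/mol: a change of 0.9 kcal/mol. The count for this class covers 62 pairs built from 64 reactions: the median sizes are 0.4 kcal/mol for the shift of a reaction energy and 0.3 kcal/mol for the change of a difference; in eight pairs out of ten the change stays at 0.8 kcal/mol or less; a lower member is named at B3LYP-D3(BJ)/def2-SVP in 46 pairs; at B3LYP-D3(BJ)/def2-TZVP that member stays lower in 43, gives way in none, and the call is too close in 3; this pair is part of that count. Looking ahead to the next pair of this class, carry the difference at B3LYP-D3(BJ)/def2-SVP over unchanged; eight times out of ten the difference at B3LYP-D3(BJ)/def2-TZVP lies within 0.8 kcal/mol of that; in 43 of the 46 ranked pairs the lower member stays the same; the 0.3 kcal/mol of a difference compares with 0.4 kcal/mol for a reaction energy on its own: larger, though not double; what is measured is the change of level, not the error of either level. The rule, applied to this pair, misses by 0.9 kcal/mol, outside the 0.8 kcal/mol allowed; the ranking is the same both times: the acetamido member lies lower at B3LYP-D3(BJ)/def2-SVP and at B3LYP-D3(BJ)/def2-TZVP.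

How often such an estimate holds was counted on some computed cases of the class; for further cases it may hold less often.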